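To the forecaster, the silyl group on the saturated ring carbon was the place to start. The structures as drawn are `c1ccc([C:6]2=[CH:8][CH:9]=[CH:3][C@@H:2]2[SiH3:1])nc1>>c1ccc([C:6]2=[CH:2][C@@H:3]([SiH3:1])[CH:9]=[CH:8]2)nc1`. In the reactant, Si1 sits on C2, a saturated carbon of a five-membered ring. C2 is bonded to C6, and C6 carries the pyridyl ring. In the product, Si1 sits on C3, the neighbour of C2 on the other side. The Si1-C3 bond forms and the Si1-C2 bond breaks. C2-C6 and C9-C8 rise to double bonds, while C3-C9 and C8-C6 drop to single bonds. The step drawn here, read from left to right, is a [1,5]-sigmatropic shift of a silyl group around a cyclopentadiene ring.

The forecaster reasoned that silicon is large and polarisable and that its bonds are long and soft. The forecaster judged the step to be intrinsically easy. Silicon should be able to bridge two adjacent ring carbons while those carbons move only slightly. The transition state should be a bridged structure with Si1 above the edge joining C2 and C3 and with both partial bonds to silicon stretched past a normal single bond. The pyridyl nitrogen would be too remote to coordinate silicon across the ring. The barrier should stay close to that of the unsubstituted ring. The product was expected to be a little more stable than the reactant, with Si1 remote from the pyridyl group. The Si1-C2 bond should stay a touch shorter than the Si1-C3 bond at the transition state, and the transition state should be essentially central.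

The optimised transition state has a single imaginary frequency of 346i cm-1, and the path runs in one stage. At the two ends of the path, the calculation has an Si1-C2 distance of 1.93 Å at the reactant end of the path and an Si1-C3 distance of 1.92 Å at the product end of the path. The bond being broken passes through an Si1-C2 distance of 2.16 Å at the transition state. The forecast of 2.22 Å for Si1-C2 is 0.06 Å longer than the calculated value and counts as a hit. On the forming side, the same structure has an Si1-C3 distance of 2.14 Å. The forecast of 2.30 Å for Si1-C3 is 0.16 Å longer than the calculated value. Si1-C3 at the transition state, 2.14 Å, and Si1-C2, 2.16 Å, are about the same. Of the stretching of the two forming and breaking bonds in the imaginary mode, Si1-C3 makes up 51%; of the stretching of the two forming and breaking bonds in the imaginary mode, Si1-C2 makes up 49%.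

By bond order is meant the Wiberg bond order in the IAO basis, by charge the IAO charge, at B3LYP-D3(BJ)/def2-SVP. The two bonds to silicon have a bond order of 0.44 for Si1-C3 at the transition state and a bond order of 0.41 for Si1-C2. Around the ring stand a bond order of 1.30 for C2-C6 and a bond order of 1.49 for C9-C8. The other two ring bonds have a bond order of 1.31 for C3-C9 and a bond order of 1.36 for C8-C6. On average the two forming and breaking bonds stand at 52% of their change in bond order, with a synchronicity of 0.99 at the transition state. The blind forecast that the transition state would be central holds: the transition state is central.

Among the atoms, the calculation places Si1 with a charge of 0.65 e at the reactant end of the path and Si1 with a charge of 0.69 e at the transition state. The carbon that gives up silicon appears as C2 with a charge of -0.35 e at the reactant end of the path and C2 with a charge of -0.23 e at the transition state. The carbon that receives it appears as C3 with a charge of -0.15 e at the reactant end of the path and C3 with a charge of -0.24 e at the transition state.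

The energy of the step comes next. What follows is electronic energy at ωB97M-V/def2-TZVP on geometries from B3LYP-D3(BJ)/def2-SVP in the gas phase wherever nothing else is named, with each barrier counted from the reactant at its lowest located minimum. For the step as a whole, the calculation has a 1.6 kcal/mol reaction energy in electronic energy between the separate, relaxed molecules of the two sides at ωB97M-V/def2-TZVP//B3LYP-D3(BJ)/def2-SVP in the gas phase. Going from the gas phase to the SMD (solvation model based on density) continuum model of acetonitrile at B3LYP-D3(BJ)/def2-SVP, in electronic energy, moves the barrier, counted from the reactant at its lowest located minimum, by 0.6 kcal/mol, which counts as about the same. Going from the gas phase to the SMD (solvation model based on density) continuum model of toluene at B3LYP-D3(BJ)/def2-SVP, in electronic energy, moves the barrier, counted from the reactant at its lowest located minimum, by 0.1 kcal/mol, which counts as about the same. With the saddle point and the minima on both sides kept as optimised at B3LYP-D3(BJ)/def2-SVP, the barrier in electronic energy above the reactant at its lowest located minimum in the gas phase comes to 15.1 kcal/mol at B3LYP-D3(BJ)/def2-SVP, 15.0 kcal/mol at B3LYP-D3(BJ)/6-31G(d), 12.6 kcal/mol at PBE0-D3(BJ)/def2-SVP, 11.7 kcal/mol at PBE0-D3(BJ)/def2-TZVP and 12.9 kcal/mol at ωB97M-V/def2-TZVP. The blind forecast of 14.0 kcal/mol for the barrier in electronic energy above the reactant at its lowest located minimum at ωB97M-V/def2-TZVP//B3LYP-D3(BJ)/def2-SVP in the gas phase lies 1.1 kcal/mol over the calculated value and counts as a hit.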